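Look at `COc1ccc([C:7](=[O:3])[CH:6]=[C:8]=[O:10])cc1.CO[C:5]#[CH:2]>>COc1ccc(-[c:7]2[o:3][c:5](OC)[cH:2][c:8](=[O:10])[cH:6]2)cc1`: you have two bonds to make, O3-C5 and C8-C2, and no bond breaks outright. What happens to the rest of the atoms? Their bonds change order. O3-C7, the carbonyl bond next to the phenyl ring, drops to a single bond. C6-C8, one of the two double bonds at the ketene carbon, drops to a single bond. C7-C6, a single bond in `COc1ccc(C(=O)C=C=O)cc1`, rises to a double bond. And C5-C2, the triple bond of `C#COC`, drops to a double bond.

Now, who brings what? Take the ketene partner. Its chain runs from the carbonyl oxygen O3 through C7 and C6 to C8, and C8 carries O10. C7 also carries the phenyl ring, which has a methoxy group para to C7. C6 carries one hydrogen. Then take the alkyne: C5 carries a methoxy group and C2 carries a hydrogen. Which end goes where? The methoxy-bearing carbon C5 joins the oxygen O3, and the hydrogen-bearing carbon C2 joins C8.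

Next, read the product, `COc1ccc(-[c:7]2[cH:6][c:8](=[O:10])[cH:2][c:5](OC)[o:3]2)cc1`. It has a new six-membered ring with one oxygen in it, and the phenyl ring stands on that new ring unchanged. Walk round the new ring: O3, C7, C6, C8, C2, C5, and back to O3. Where have the groups ended up? The phenyl ring stays on C7, the methoxy group stays on C5, C6 and C2 each keep their hydrogen, and O10 stands on C8 as the carbonyl oxygen of the ring.

No structure was relaxed in a solvent: each number there rests on single points at the gas-phase geometries and is set against the gas phase; energies are electronic, at B3LYP-D3(BJ)/def2-SVP, the barrier counted from the complex of the two partners; 0.5 kcal/mol or less counts as about the same. For this step the calculation finds a barrier of 10.0 kcal/mol in the gas phase. The conductor-like model raises the barrier by 1.1 kcal/mol in acetonitrile and raises it by 0.5 kcal/mol in toluene: the second counts as about the same as in the gas phase. Notice that C5 in the product carries two oxygens, O3 and the oxygen of the methoxy group. SMD raises the barrier by 1.1 kcal/mol in acetonitrile and raises it by 0.2 kcal/mol in toluene: the second counts as about the same as in the gas phase. Which of the two continuum models is used, the conductor-like one or SMD, moves the barrier by no more than 0.5 kcal/mol for either solvent. The charges are IAO charges. The labelled atoms are the carbonyl oxygen O3 and its carbon C7, the hydrogen-bearing carbon C6, the ketene carbon C8 with its oxygen O10, and the two alkyne carbons C5 and C2; at them O3-C5 and C8-C2 form, O3-C7 and C6-C8 drop to single bonds, C7-C6 rises to a double bond and C5-C2 drops to a double bond. At the transition state the labelled atoms bear about as much charge, signs aside, as at the reactant end of the path. Of every 100 steps computed alike whose labelled atoms bear about as much charge, signs aside, at the transition state, acetonitrile in the conductor-like model lowers the barrier in 46, leaves it about the same in 36 and raises it in 18: this step is one of the 18 with the higher barrier; in SMD acetonitrile raises this step's barrier.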